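`C[C@@H:5]1[O:6][C:9](=O)[CH2:2][CH:3]=[C:8]1c1cc(F)cc(F)c1`

A methyl group and one hydrogen sit on C5, and a difluorophenyl group, with its two fluorine atoms meta to the aryl carbon bound to C8, sits on C8 in the reaction `C[C@@H:5]1[O:6][C:9](=O)[CH2:2][CH:3]=[C:8]1c1cc(F)cc(F)c1>>C/[CH:5]=[C:8](\c1cc(F)cc(F)c1)[CH:3]=[CH2:2].O=[C:9]=[O:6]`. The step drawn here, read from left to right, is a retro-hetero-Diels-Alder loss of carbon dioxide from a 3,6-dihydro-2-pyranone to a diene. The reactant is a cyclic ester with six ring atoms, read in order as C5, O6, C9, C2, C3 and C8. C5 is a stereocentre bound to the ring oxygen O6, to C8, to the methyl group and to its hydrogen. C8 carries the aryl group and is joined to C3 by the one carbon-carbon double bond of the ring, and C3 bears one hydrogen. C2 is a methylene group between C3 and the carbonyl carbon C9, and C9 bears the exocyclic carbonyl oxygen as well as O6. Two bonds break in this step, C2-C9 and C5-O6, and they are the two ring bonds that tie the carboxyl unit to the carbon chain. O6-C9 rises to a double bond, so C9 leaves as carbon dioxide with both of its oxygen atoms. In the four-carbon chain that stays behind, C2-C3 rises to a double bond, C8-C5 rises to a double bond, and C3-C8 drops to a single bond. The product is an open conjugated diene with a methylene end at C2, and C5 is no longer a stereocentre; the new C8-C5 double bond is drawn with the methyl group on the same side as the aryl group. The geometries come from B3LYP-D3(BJ)/def2-SVP; the barriers, electronic energies in the gas phase, count from the reactant at its lowest located minimum. The barrier of this step: 38.4 kcal/mol at B3LYP-D3(BJ)/def2-SVP; 35.3 kcal/mol at B3LYP-D3(BJ)/def2-TZVP; the move, -3.1 kcal/mol. For that change the class's median is -2.9 kcal/mol over 476 steps computed alike; eight of ten lie between -3.5 kcal/mol and -2.3 kcal/mol; this step lies inside that span. For a next step of this class computed alike: add the class's median to the barrier at B3LYP-D3(BJ)/def2-SVP and allow for 0.6 kcal/mol: so near the sum came to the barrier at B3LYP-D3(BJ)/def2-TZVP in eight of ten or more of these steps. For this step too the sum came within the allowance: 35.5 kcal/mol, 0.2 kcal/mol from its barrier at B3LYP-D3(BJ)/def2-TZVP.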